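`CC/[CH:9]=[CH:3]/[CH2:4][SiH2:6]C>>CC[C@@H:9]([CH:3]=[CH2:4])[SiH2:6]C`

`C[SiH2:6][CH2:4]/[CH:3]=[CH:9]/c1ccc(F)cc1>>C[SiH2:6][C@H:9](c1ccc(F)cc1)[CH:3]=[CH2:4]`

Taken from left to right as drawn, the one reaction is a 1,3-silyl shift of an allylsilane and so is the other.

The ethyl member has an ethyl group on C9 where the 4-fluorophenyl member has a 4-fluorophenyl ring, and that is the single change between them. On the left-hand side of each reaction stands an open-chain allylsilane: the silicon atom Si6, which also bears a methyl group, is bonded to the methylene carbon C4, C4 is bonded to C3, and C3 is joined to C9 by a double bond. On the right-hand side stands an isomer of that molecule, with Si6 on C9 and a terminal vinyl unit made up of C3 and C4. In both members the right-hand side has a Si6-C9 bond that the left-hand side lacks, and the Si6-C4 bond is gone. C3-C9 drops to a single bond, and C4-C3 rises to a double bond. The varied group is bonded directly to C9 on both sides. On the left-hand side C9 is an alkene carbon with no bond to silicon; on the right-hand side C9 carries Si6, the varied group, a hydrogen and C3.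

Which member has the lower, that is the more negative, reaction energy is said only for differences above 1.0 kcal/mol; a reaction energy is, for both members, the difference between the reactant and the product, each at its lowest located minimum, left-hand side subtracted from right-hand side; the structures of reactants and products were optimised once, at B3LYP-D3(BJ)/def2-SVP, and both levels use them; the reaction energies compared are electronic ones, for the gas phase.

At M06-2X/def2-TZVP the ethyl member shows a reaction energy of 2.7 kcal/mol, the 4-fluorophenyl member one of 4.9 kcal/mol; the two differ by 2.2 kcal/mol, with the ethyl member the lower.

The ethyl member has a reaction energy of 2.7 kcal/mol at ωB97M-V/def2-TZVP, the 4-fluorophenyl member one of 4.2 kcal/mol; the ethyl member's reaction energy is the lower of the two, by 1.5 kcal/mol.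

On paper, the 4-fluorophenyl member's reaction forwards and the ethyl member's backwards add up to an exchange, whose energy is the 4-fluorophenyl member's reaction energy less the ethyl member's.

The shifts from M06-2X/def2-TZVP to ωB97M-V/def2-TZVP are 0.0 kcal/mol (the ethyl member) and -0.7 kcal/mol (the 4-fluorophenyl member): the difference goes from +2.2 kcal/mol to +1.5 kcal/mol, a change of 0.7 kcal/mol.

Within the class (245 counted pairs from 186 reactions), this change of level shifts a reaction energy by 0.5 kcal/mol and the difference within a pair by 0.2 kcal/mol, median sizes; in eight pairs out of ten the difference changes by at most 0.6 kcal/mol; for the 123 pairs that can be ranked at M06-2X/def2-TZVP, the ranking at ωB97M-V/def2-TZVP is the same in 99, reversed in none and too close to call in 24; this pair was itself counted.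

For a pair of the class that was not counted, carry the difference at M06-2X/def2-TZVP over unchanged; eight times out of ten the difference at ωB97M-V/def2-TZVP lies within 0.6 kcal/mol of that; in 99 of the 123 ranked pairs the lower member stays the same; one reaction energy alone shifts by 0.5 kcal/mol in the median, at least double the 0.2 kcal/mol of a difference; the counts compare one setting with the other and give no verdict on either level.

This pair's own difference changes by 0.7 kcal/mol between the two settings, outside the rule's 0.6 kcal/mol; and the ethyl member keeps the lower reaction energy from M06-2X/def2-TZVP to ωB97M-V/def2-TZVP.

How often such an estimate holds was counted on some computed cases of the class; for further cases it may hold less often.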